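Let us start with what stands on the board. The reactant is `CC(=O)n1[nH]oc1=O`, with labels `C[C:5](=O)[n:4]1[c:8](=O)[o:1][nH:9]1`. It holds a ring of four atoms: N4, C8, O1 and N9. N4 carries an acetyl group through the carbonyl carbon C5. C8 is itself a carbonyl carbon, bonded in the ring to N4 on one side and to O1 on the other. N9 bears a hydrogen and sits between O1 and N4. The product, `C[C:5](=O)/[C:8]([O-])=[N:4]\[NH+:9]=[O:1]`, is an open chain. In it C5 is attached to C8, the exocyclic oxygen on C8 is drawn with a negative charge, and N9 is drawn with a positive charge and a double bond to O1.

We can read the bookkeeping straight off the two drawings. C8-C5 forms. N4-C5 breaks. C8-O1 breaks, and with that the ring is open. The acetyl carbon moves from the nitrogen to the neighbouring carbon.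

What would one expect from the structures alone? The forecaster reasoned that a migrating acyl group should bind to its destination while its old bond is not yet released, through a bridged arrangement. It therefore expected C8-C5 to change before N4-C5. The forecaster thought that O1 would be expelled from C8 only once C5 had committed to C8, so that the path should run in two stages over a single saddle point. The forecaster argued that an easily opened small ring and a conjugated product should help the barrier, while unsolvated charges and the shift itself should cost energy. It expected the transition state to be central.

Now we walk the path, and we need two conventions on the board. For the energies, barriers are counted from the minimum at the reactant end of the path; unless something else is named they are given in electronic energy, in the gas phase, at B3LYP-D3(BJ)/def2-SVP. For the bonds, by bond order is meant the Wiberg bond order in the IAO basis.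

We look at the acetyl carbon and its two possible partners near the reactant end: at 3% of the stretch of the path in which the bonds change the electronic energy at B3LYP-D3(BJ)/def2-SVP in the gas phase is 21.9 kcal/mol above the minimum at the reactant end of the path, with C8-C5 at 2.23 Å (bond order 0.04), N4-C5 at 1.58 Å (0.86), C8-O1 at 1.37 Å (1.03).

Which of the three bonds should we watch from here? We ask about the acyl carbon. The blind forecast that C8-C5 would change before N4-C5 along the path does not hold: along the path C8-C5 lags behind N4-C5. For the ring bond the calculation adds that along the path N4-C5 changes before C8-O1.

Where does the top of the hill lie? In the calculation, the transition state comes at 58% of the stretch of the path in which the bonds change. Regarding its position, the blind forecast that the transition state would be central holds: judged by how far the bond changes have come, the transition state is central.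

How high is it? The path passes over a barrier in electronic energy above the minimum at the reactant end of the path at B3LYP-D3(BJ)/def2-SVP in the gas phase that comes to 58.4 kcal/mol. A single-point energy on the same geometries yields a barrier in electronic energy above the minimum at the reactant end of the path at ωB97M-V/def2-TZVP//B3LYP-D3(BJ)/def2-SVP in the gas phase that comes to 61.2 kcal/mol. On the height, then: the blind forecast of 28.0 kcal/mol for the barrier in electronic energy above the minimum at the reactant end of the path at B3LYP-D3(BJ)/def2-SVP in the gas phase was 30.4 kcal/mol too low.

Beyond the saddle point we turn to C8 and its ring oxygen, with the acetyl carbon beside it: at 74% of the stretch of the path in which the bonds change the electronic energy at B3LYP-D3(BJ)/def2-SVP in the gas phase is 50.6 kcal/mol above the minimum at the reactant end of the path, with C8-C5 at 1.74 Å (bond order 0.68), N4-C5 at 2.35 Å (0.05), C8-O1 at 1.79 Å (0.37).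

That leaves the overall shape of the path. The blind forecast that the path would run in two stages does not hold: the path runs in one stage.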